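Which bonds change in the step `C/[N:8]=[CH:3]/[CH:9]=[CH:5]\[O:6][Si:2](C)(C)C(F)F>>C[N:8](/[CH:3]=[CH:9]\[CH:5]=[O:6])[Si:2](C)(C)C(F)F`, and how high is its barrier?

N8-Si2 has to be made and O6-Si2 has to be broken. The step drawn here, read from left to right, is a 1,5-shift of a silyl group from oxygen to nitrogen. The reactant is an imine and a silyl enol ether in one open chain: N8 bears a methyl group and is double-bonded to C3, C3 is singly bonded to C9, C9 is double-bonded to C5, and C5 is singly bonded to O6. Each of C3, C9 and C5 carries one hydrogen. O6 is bonded to Si2, and Si2 bears two methyl groups and a difluoromethyl group. Along the chain, N8-C3 drops to a single bond, C3-C9 rises to a double bond, C9-C5 drops to a single bond and C5-O6 rises to a double bond. New in the product are an aldehyde group at C5 and a silylated amine nitrogen: N8 now bears the methyl group, the silyl group and C3.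

Electronic energies in the gas phase, barriers from the reactant at its lowest located minimum; both levels on geometries from B3LYP-D3(BJ)/def2-SVP. At B3LYP-D3(BJ)/def2-SVP this step's barrier is 5.7 kcal/mol, at B3LYP-D3(BJ)/def2-TZVP 7.2 kcal/mol: a move by +1.5 kcal/mol. The 64 steps of its class computed alike show +1.1 kcal/mol in the median for that change, eight of ten between +0.7 kcal/mol and +3.0 kcal/mol: this step lies inside that span. A median move of +1.1 kcal/mol is less than the scatter around it: the allowance counts for more than the median; for a next step computed alike expect the barrier at B3LYP-D3(BJ)/def2-TZVP within 1.9 kcal/mol of its barrier at B3LYP-D3(BJ)/def2-SVP plus the class's median: the sum lay that near in eight of ten or more of the steps counted. Taken as it is, this step's barrier at B3LYP-D3(BJ)/def2-SVP misses the one at B3LYP-D3(BJ)/def2-TZVP by 1.5 kcal/mol; the sum with the median, 6.8 kcal/mol, is 0.4 kcal/mol off, within the allowance. This step does not belong to the 64 steps counted.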